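`CC[C:4](=O)[C:2](C)(N)[CH3:8]`

The bonds C4-H8, C8-H8, C2-C4 and C2-C8 are the ones to account for in `CC[C:4](=O)[C:2](C)(N)[CH3:8]>>C[C:2](N)=[CH2:8].CC[CH:4]=O`: which of them are made, which are broken, and what barrier does the step carry? The bonds that change in this step: a carbon-hydrogen bond forms, a carbon-carbon bond breaks, a carbon-hydrogen bond breaks and a carbon-carbon single bond becomes a double bond; the members of its class, steps that start from one molecule, drawn from two public data sets and recomputed here, share this pattern. The sorting looks at the changing bonds and at which of them share an atom, at nothing beyond in the molecule; the members hold up to 10 non-hydrogen atoms. The reactant is a single open-chain amino ketone. Its carbonyl carbon, C4, carries a doubly bonded oxygen and an ethyl group besides its bond to C2. C2 carries no hydrogen: it bears the amino group, a methyl group and a second methyl carbon, C8. H8 is one of the three hydrogens on C8, and it stands three bonds from C4, through C8 and C2. In this step C2-C4 breaks, C8-H8 breaks, C4-H8 forms and C2-C8 rises to a double bond. At the saddle point the reacting atoms C2, C4, C8 and H8 form a ring of four atoms. The one molecule becomes two. One is propanal, in which C4 bears the former H8 as its aldehyde hydrogen in place of C2. The other is an enamine, in which C8 is a methylene end, joined by the new double bond to C2, which bears the amino and methyl groups. Geometries from B3LYP-D3(BJ)/def2-SVP; on them electronic energies in the gas phase, barriers from the minimum at the reactant end of the path. The barrier of this step: 81.7 kcal/mol at B3LYP/def2-SVP; 81.8 kcal/mol at B3LYP-D3(BJ)/def2-SVP; the move, +0.1 kcal/mol. Its class, 309 steps computed alike, has a median of -0.2 kcal/mol for that change, with eight of ten from -0.6 kcal/mol to +0.3 kcal/mol: this step lies inside that span. The class's median move is small, -0.2 kcal/mol, so it is the allowance that counts; for a next step computed alike expect the barrier at B3LYP-D3(BJ)/def2-SVP within 0.5 kcal/mol of its barrier at B3LYP/def2-SVP plus the class's median: in the class itself that held for eight of ten or more of the steps. Left as it stands, this step's 81.7 kcal/mol at B3LYP/def2-SVP lies 0.1 kcal/mol from its barrier at B3LYP-D3(BJ)/def2-SVP; the sum with the median, 81.5 kcal/mol, is 0.3 kcal/mol off, within the allowance; here the barrier at B3LYP/def2-SVP taken as it is lies nearer than the sum. This step belongs to the 309 steps counted.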